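`C/[CH:8]=[CH:7]\[CH:9]=[CH2:5].c1coc([CH:1]=[O:4])n1`

The ring in which the bonds change has six atoms, C1, O4, C5, C9, C7 and C8, and they come from the two molecules of `C/[CH:8]=[CH:7]\[CH:9]=[CH2:5].c1coc([CH:1]=[O:4])n1>>C[C@H:8]1[CH:7]=[CH:9][CH2:5][O:4][C@H:1]1c1ncco1`. The step drawn here, read from left to right, is a hetero-Diels-Alder reaction of a diene with a heterodienophile. The chain C8, C7, C9, C5 belongs to the diene, with a methyl group on C8 and a methylene end at C5. C1 and O4 are the carbon and the oxygen of an aldehyde group. That aldehyde group stands on a five-membered ring of three carbons, one nitrogen and one oxygen. Reading the two sides of the arrow, C8-C1 and C5-O4 are the new bonds. C1-O4 drops to a single bond, C7-C9 rises to a double bond, and C8-C7 and C9-C5 each drop to a single bond. The product is a six-membered ring of five carbons and one oxygen, in which the methyl-bearing carbon and the carbon bearing the five-membered ring are neighbours.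

The transition state of this path is exo. How high does it stand? Counted from what, in which kind of energy, and by which method? How far does that number move when the method changes on the same structures, and when a solvent surrounds the molecules? Any answer starts from a convention: what follows is electronic energy at ωB97M-V/def2-TZVP on geometries from B3LYP-D3(BJ)/def2-SVP in the gas phase, with each barrier counted from the separated molecules, wherever nothing else is named. On that basis the calculation finds a barrier that comes to 28.5 kcal/mol in electronic energy above the separated molecules at ωB97M-V/def2-TZVP//B3LYP-D3(BJ)/def2-SVP in the gas phase.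

The same saddle point can also be put to other methods. Side by side, one set of structures, the saddle point and the minima on both sides as optimised at B3LYP-D3(BJ)/def2-SVP, gives a barrier in electronic energy above the separated molecules in the gas phase of 23.7 kcal/mol at B3LYP-D3(BJ)/def2-SVP, 27.5 kcal/mol at B3LYP-D3(BJ)/def2-TZVP, 26.4 kcal/mol at M06-2X/6-311+G(d,p), 21.6 kcal/mol at PBE0-D3(BJ)/def2-SVP and 28.5 kcal/mol at ωB97M-V/def2-TZVP. Each of these values can also be read as a shift from the level that supplied the geometries. Going from B3LYP-D3(BJ)/def2-SVP to B3LYP-D3(BJ)/def2-TZVP//B3LYP-D3(BJ)/def2-SVP, in electronic energy in the gas phase, raises the barrier, counted from the separated molecules, by 3.8 kcal/mol. In the next comparison, going from B3LYP-D3(BJ)/def2-SVP to M06-2X/6-311+G(d,p)//B3LYP-D3(BJ)/def2-SVP, in electronic energy in the gas phase, raises the barrier, counted from the separated molecules, by 2.7 kcal/mol. In a further comparison, going from B3LYP-D3(BJ)/def2-SVP to PBE0-D3(BJ)/def2-SVP//B3LYP-D3(BJ)/def2-SVP, in electronic energy in the gas phase, lowers the barrier, counted from the separated molecules, by 2.1 kcal/mol.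

The medium comes last: two continuum models for each of two solvents. Going from the gas phase to a conductor-like polarizable continuum model of acetonitrile at B3LYP-D3(BJ)/def2-SVP, in electronic energy, raises the barrier, counted from the separated molecules, by 1.3 kcal/mol, and going from the gas phase to the SMD (solvation model based on density) continuum model of acetonitrile at B3LYP-D3(BJ)/def2-SVP, in electronic energy, raises the barrier, counted from the separated molecules, by 1.1 kcal/mol. The second solvent enters through the same two models. Going from the gas phase to a conductor-like polarizable continuum model of toluene at B3LYP-D3(BJ)/def2-SVP, in electronic energy, moves the barrier, counted from the separated molecules, by 0.7 kcal/mol: the two values count as about the same, and going from the gas phase to the SMD (solvation model based on density) continuum model of toluene at B3LYP-D3(BJ)/def2-SVP, in electronic energy, moves the barrier, counted from the separated molecules, by 0.9 kcal/mol: the two values count as about the same.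

Where does the step lead? Beyond the saddle point lies the product, with C8-C1 and C5-O4 in place. The path has a -19.3 kcal/mol reaction energy in electronic energy between the minima at the two ends of the path at B3LYP-D3(BJ)/def2-SVP in the gas phase. The step has a -24.3 kcal/mol reaction energy in electronic energy between the minima at the two ends of the path at ωB97M-V/def2-TZVP//B3LYP-D3(BJ)/def2-SVP in the gas phase.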